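On the imine side of `[CH3:6][OH:5].C/[N:8]=[CH:3]/c1ccc(F)cc1>>[CH2:6]=[O:5].C[NH:8][CH2:3]c1ccc(F)cc1`, C3 carries a fluorinated phenyl ring and one hydrogen, and N8 carries a methyl group. On the alcohol side, C6 carries H6 and two further hydrogens, and O5 carries H5.

Which bonds must change? H6-C6 breaks and H6-C3 forms. O5-H5 breaks and H5-N8 forms. C3-N8 drops to a single bond, and C6-O5 rises to a double bond.

As drawn, from left to right, this step is an uncatalysed transfer of two hydrogens from an alcohol to an imine.

How high should the climb be? The forecaster pictured both hydrogens moving at once through a cyclic arrangement. The forecaster expected H5 to go as a proton and H6 as a hydride. With no metal or acid to assist, that hydride transfer between two carbons would pass through a polarized ring. Partial charge should build up there. The forecaster concluded that this charge build-up would make the passage hard.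

Where should the step end? Turning the alcohol into formaldehyde should cost energy. The forecaster reasoned that two strong sigma bonds would be traded for one pi bond. Turning the imine into the amine should return a share of that cost. The forecaster judged that the lost conjugation with the aryl ring would tip the balance toward the reactant side. The forecaster expected an uphill step.

What stands at the saddle point? The level is ωB97M-V/def2-TZVP//B3LYP-D3(BJ)/def2-SVP in the gas phase and the energies are given in electronic energy, unless something else is named; a barrier is counted from the separated molecules. The calculation finds a 31.5 kcal/mol barrier in electronic energy above the separated molecules at ωB97M-V/def2-TZVP//B3LYP-D3(BJ)/def2-SVP in the gas phase. The blind forecast of 40.0 kcal/mol for the barrier in electronic energy above the separated molecules at ωB97M-V/def2-TZVP//B3LYP-D3(BJ)/def2-SVP in the gas phase lies 8.5 kcal/mol over the calculated value.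

What happens to that barrier when the kind of energy changes? Zero-point energy is the energy of vibration that a molecule keeps even in its lowest vibrational state. Counting it yields a 30.2 kcal/mol barrier in electronic energy with zero-point energy above the separated molecules at ωB97M-V/def2-TZVP//B3LYP-D3(BJ)/def2-SVP in the gas phase. Enthalpy comes next, with a 29.3 kcal/mol barrier in enthalpy above the separated molecules at ωB97M-V/def2-TZVP//B3LYP-D3(BJ)/def2-SVP in the gas phase.

And in free energy? The saddle point then stands at a 41.5 kcal/mol barrier in free energy (harmonic, 1 atm) above the separated molecules at ωB97M-V/def2-TZVP//B3LYP-D3(BJ)/def2-SVP in the gas phase. The treatment of the low modes brings a 42.3 kcal/mol barrier in free energy (low modes after Grimme, 1 atm) above the separated molecules at ωB97M-V/def2-TZVP//B3LYP-D3(BJ)/def2-SVP in the gas phase. The choice of standard state brings a 39.6 kcal/mol barrier in free energy (harmonic, 1 M) above the separated molecules at ωB97M-V/def2-TZVP//B3LYP-D3(BJ)/def2-SVP in the gas phase and a 40.4 kcal/mol barrier in free energy (low modes after Grimme, 1 M) above the separated molecules at ωB97M-V/def2-TZVP//B3LYP-D3(BJ)/def2-SVP in the gas phase.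

What do other levels make of the same structures? Keeping the structures of the saddle point and of the minima on both sides as B3LYP-D3(BJ)/def2-SVP gave them, the barrier in electronic energy above the separated molecules in the gas phase is 21.4 kcal/mol at B3LYP-D3(BJ)/def2-SVP, 26.4 kcal/mol at B3LYP-D3(BJ)/def2-TZVP, 31.9 kcal/mol at M06-2X/def2-TZVP, 24.5 kcal/mol at PBE0-D3(BJ)/def2-TZVP and 31.5 kcal/mol at ωB97M-V/def2-TZVP. The first comparison keeps the functional: going from B3LYP-D3(BJ)/def2-SVP to B3LYP-D3(BJ)/def2-TZVP//B3LYP-D3(BJ)/def2-SVP, in electronic energy in the gas phase, raises the barrier, counted from the separated molecules, by 5.0 kcal/mol. The second changes the functional too: going from B3LYP-D3(BJ)/def2-SVP to PBE0-D3(BJ)/def2-TZVP//B3LYP-D3(BJ)/def2-SVP, in electronic energy in the gas phase, raises the barrier, counted from the separated molecules, by 3.1 kcal/mol. In the third, going from B3LYP-D3(BJ)/def2-SVP to M06-2X/def2-TZVP//B3LYP-D3(BJ)/def2-SVP, in electronic energy in the gas phase, raises the barrier, counted from the separated molecules, by 10.5 kcal/mol.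

Where does the step lead? The path ends with a reaction energy in electronic energy between the minima at the two ends of the path at ωB97M-V/def2-TZVP//B3LYP-D3(BJ)/def2-SVP in the gas phase that comes to 6.1 kcal/mol. It also carries a reaction energy in electronic energy between the minima at the two ends of the path at B3LYP-D3(BJ)/def2-SVP in the gas phase that comes to 9.2 kcal/mol. The separated molecules have a reaction energy in electronic energy between the separate, relaxed molecules of the two sides at ωB97M-V/def2-TZVP//B3LYP-D3(BJ)/def2-SVP in the gas phase that comes to 3.5 kcal/mol. The blind forecast of 5.0 kcal/mol for the reaction energy in electronic energy between the separate, relaxed molecules of the two sides at ωB97M-V/def2-TZVP//B3LYP-D3(BJ)/def2-SVP in the gas phase lies 1.5 kcal/mol over the calculated value and counts as a hit.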